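A: The forecaster saw the structures, the bonds that change, the level, the medium and the question asked, and it saw no number from the calculation. Its whole view was the drawn step: `CC(=O)N(C)c1ccc(-[c:6]2[n:1][s:9][c:3](=O)[o:7]2)s1>>CC(=O)N(C)c1ccc([C:6]#[N+:1][S-:9])s1.O=[C:3]=[O:7]`.

B: What is the step, in plain terms?

A: The step drawn here, read from left to right, is a loss of carbon dioxide from a 1,3,4-oxathiazol-2-one to a nitrile sulfide.

B: Walk me through the drawing. Which atoms make up the ring?

A: The ring has five members: C6, N1, S9, C3 and O7. C6 carries a thiophene ring, and the far end of that thiophene carries an amide nitrogen with a methyl group and an acetyl group. C3 is the carbonyl carbon of the ring, bonded to S9 and O7.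

B: And what has to change?

A: C6-O7 and S9-C3 break. C3-O7 rises to a double bond, and C3 then leaves with its two oxygens as carbon dioxide. What remains is C6 triply bonded to N1, with a positive formal charge on N1 and a negative one on S9.

B: What did the forecaster make of the height of the barrier?

A: The forecaster reasoned that the ring would have to lose two single bonds in one motion. It expected the dipole product to be high in energy. It thought conjugation of the thienyl ring with the growing triple bond would lower the barrier somewhat. It guessed a figure for the barrier from these costs.

B: And the two breaking bonds at the transition state?

A: The forecaster judged S9-C3 to be the weaker bond to a soft atom, so it expected that bond to be the more extended one. It thought C6-O7 stiffer but helped by the aryl conjugation, and it expected a considerable stretch there that would stay smaller in absolute terms.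

B: Where on the path should the saddle point sit?

A: The forecaster reasoned that forming a nitrile sulfide would cost energy, so it expected a late transition state.

B: Now the calculation. What does it locate?

A: The computed saddle point has a single imaginary frequency of 398i cm-1, and the path runs in one stage.

B: How high is it?

A: Energies are given in electronic energy at ωB97M-V/def2-TZVP//B3LYP-D3(BJ)/def2-SVP in the gas phase, unless something else is named, and a barrier is counted from the reactant at its lowest located minimum. The calculation puts the climb at a 39.8 kcal/mol barrier in electronic energy above the reactant at its lowest located minimum at ωB97M-V/def2-TZVP//B3LYP-D3(BJ)/def2-SVP in the gas phase. The blind forecast of 36.0 kcal/mol for the barrier in electronic energy above the reactant at its lowest located minimum at ωB97M-V/def2-TZVP//B3LYP-D3(BJ)/def2-SVP in the gas phase came out 3.8 kcal/mol too low.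

B: And the far end of the step?

A: For the whole step the computed value is a reaction energy of 21.4 kcal/mol in electronic energy between the separate, relaxed molecules of the two sides at ωB97M-V/def2-TZVP//B3LYP-D3(BJ)/def2-SVP in the gas phase.

B: Now the lengths. What of C6-O7?

A: The optimised structures have C6-O7 measuring 1.37 Å at the reactant end of the path and C6-O7 measuring 2.06 Å at the transition state. The forecast of 1.90 Å for C6-O7 came out 0.16 Å too short.

B: And S9-C3?

A: Here the geometry gives S9-C3 measuring 1.79 Å at the reactant end of the path and S9-C3 measuring 2.15 Å at the transition state. The forecast of 2.30 Å for S9-C3 came out 0.15 Å too long, which counts as a hit. The guess that S9-C3 would stretch more than C6-O7 does not hold: C6-O7 has stretched more, though S9-C3 is still the longer bond.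

B: Lengths are one measure. What do the electrons say about these bonds?

A: The bond orders are of Wiberg's kind, in the IAO basis and the charges are IAO charges, at B3LYP-D3(BJ)/def2-SVP. The calculation shows C6-O7 with a bond order of 0.26 at the transition state and S9-C3 with a bond order of 0.56.

B: And the bonds that carry on into the products?

A: Those stand at C6-N1 with a bond order of 2.18 at the transition state and C3-O7 with a bond order of 1.53.

B: Which atoms see their charge move?

A: Charges in the ring include O7 with a charge of -0.30 e at the reactant end of the path and O7 with a charge of -0.44 e at the transition state. The same comparison gives S9 with a charge of 0.34 e at the reactant end of the path and S9 with a charge of 0.12 e at the transition state.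

B: Which of the two breaking bonds moves in the imaginary mode?

A: C6-O7 makes up 62% of the stretching of the two breaking bonds in the imaginary mode, and S9-C3 makes up 38% of the stretching of the two breaking bonds in the imaginary mode.

B: And in sequence along the path?

A: Along the path C6-O7 changes before S9-C3. The step carries a synchronicity of 0.77 at the transition state.

B: How far along has each bond come at the saddle point?

A: C6-O7 has made 74% of its change in bond order at the transition state, and S9-C3 has made 46% of its change in bond order. The two breaking bonds have made 60% of their change in bond order on average. The blind forecast that the transition state would be late holds: this is a late transition state.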